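Notes on a pair: the 3-furyl member, `O=[C:7]1[CH:2]=[C:5](c2ccoc2)[C@@H:1]1F>>O=[C:7]=[CH:2]/[C:5](c1ccoc1)=[CH:1]\F`, and the 4-pyridyl member, `O=[C:7]1[CH:2]=[C:5](c2ccncc2)[C@@H:1]1F>>O=[C:7]=[CH:2]/[C:5](c1ccncc1)=[CH:1]\F`.

As drawn, from left to right, either reaction is an electrocyclic ring opening of a cyclobutenone to a vinylketene.

Common to both: a four-membered ring of C7, C2, C5 and C1. C7 is the carbonyl carbon, C2 carries one hydrogen and is double-bonded to C5, and C1 is a stereocentre with one hydrogen and one fluorine, closing the ring through its bonds to C5 and C7. One bond breaks, C7-C1, and none forms. The ring is gone and an open chain runs C7, C2, C5, C1. As drawn, C7-C2 rises to a double bond, C5-C1 rises to a double bond, and C2-C5 drops to a single bond. The carbonyl oxygen stays on C7, and the fluorine stays on C1.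

The one change is the group on C5. In the 3-furyl member it is a five-membered ring with one oxygen, attached through a carbon with one ring atom between it and that oxygen. In the 4-pyridyl member it is a six-membered ring with one nitrogen, attached through the carbon opposite that nitrogen. So the group sits directly on a reacting atom: C5 holds C2-C5 and C5-C1, and is next to C1, one end of the breaking bond. Each product is a vinylketene that still carries its group on C5.

The two barriers have one kind of zero: the reactant at its lowest located minimum; a gap is called only where it is larger than 1.0 kcal/mol; the numbers compared are electronic energies in the gas phase; the energies at both levels rest on the geometries optimised at B3LYP-D3(BJ)/def2-SVP.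

For the 3-furyl member the barrier at M06-2X/def2-TZVP is 37.3 kcal/mol, for the 4-pyridyl member it is 35.9 kcal/mol: the 4-pyridyl member has the lower one, by 1.4 kcal/mol.

The 3-furyl member comes to a barrier of 38.0 kcal/mol at ωB97M-V/def2-TZVP, the 4-pyridyl member to one of 36.9 kcal/mol, a gap of 1.1 kcal/mol with the 4-pyridyl member as the lower.

The barriers move by +0.7 kcal/mol for the 3-furyl member and by +1.0 kcal/mol for the 4-pyridyl member between M06-2X/def2-TZVP and ωB97M-V/def2-TZVP; the 4-pyridyl member's barrier less the 3-furyl member's makes a gap of -1.4 kcal/mol before the change and of -1.1 kcal/mol after, a move of 0.3 kcal/mol.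

With 350 pairs of 307 reactions of this class counted, the sizes of the moves have these medians: 0.8 kcal/mol for a barrier, 0.2 kcal/mol for a gap; for eight of ten gaps the move is 0.4 kcal/mol or less; the order that is called at M06-2X/def2-TZVP, in 223 pairs, stands at ωB97M-V/def2-TZVP in 205, is turned round in none and is too close to call in 18; the count holds this pair too.

If a further pair of this class is in question, the estimate of the gap at ωB97M-V/def2-TZVP is the gap at M06-2X/def2-TZVP, to within 0.4 kcal/mol in eight cases of ten; against a gap's 0.2 kcal/mol, a barrier's own median move is 0.8 kcal/mol: twice as much or more; these numbers leave aside how near either level comes to the truth.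

Here the gap moves by 0.3 kcal/mol and so lies within the 0.4 kcal/mol that eight of ten keep; the order of the two holds, with the 4-pyridyl member the lower at M06-2X/def2-TZVP as at ωB97M-V/def2-TZVP.

How often such an estimate holds was counted on some computed cases of the class; for further cases it may hold less often.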